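`[CH3:5][OH:1].FC(F)[C:9](C1CCCC1)=[O:2]>>[CH2:5]=[O:1].FC(F)[C@@H:9](C1CCCC1)[OH:2]`

`[CH3:5][OH:1].COc1cccc([C:9](C(F)F)=[O:2])c1>>[CH2:5]=[O:1].COc1cccc([C@H:9](C(F)F)[OH:2])c1`

The pair shown is made of two reactions of a single class: from left to right as drawn, an uncatalysed transfer of two hydrogens from an alcohol to a carbonyl group each time.

The cyclopentyl member carries a cyclopentyl ring on C9 and the 3-methoxyphenyl member a 3-methoxyphenyl ring there, and that group is the single change between the two structures. On the left-hand side of each reaction stand methanol, whose C5 bears H5 and whose O1 bears H1, and a ketone, whose carbonyl carbon C9 is double-bonded to O2 and bears a difluoromethyl group as well as the varied group. On the right-hand side stand formaldehyde and a secondary alcohol. In both reactions the right-hand side has two bonds that the left-hand side lacks, H5-C9 and H1-O2, and two bonds of the left-hand side are gone, H5-C5 and O1-H1. C5-O1 rises to a double bond. C9-O2 drops to a single bond. The varied group is attached directly to C9 on both sides: on the left-hand side to a carbonyl carbon, on the right-hand side to the carbon that bears H5 and the hydroxyl oxygen O2. It stands on an atom whose bonds change, while C5 and O1 lie in a separate molecule on both sides. In the 3-methoxyphenyl member the ring carbon bound to C9 is next to that atom, and the methoxy group stands further off, at the meta position of the ring.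

Lower means further towards the negative; at 1.0 kcal/mol or less apart, two reaction energies are too close to call; both reaction energies are defined alike: the difference between the separate, relaxed molecules of the two sides, with the left-hand side subtracted; the four numbers rest on the structures optimised at B3LYP-D3(BJ)/def2-SVP; neither the kind of energy nor the medium changes: each number is an electronic reaction energy in the gas phase.

The cyclopentyl member's reaction energy at B3LYP-D3(BJ)/def2-SVP amounts to 2.6 kcal/mol, the 3-methoxyphenyl member's to 4.6 kcal/mol: a difference of 2.0 kcal/mol, and the cyclopentyl member lies lower.

Taken at B3LYP-D3(BJ)/def2-TZVP, the reaction energy is 4.5 kcal/mol in the cyclopentyl member's case and 6.0 kcal/mol in the 3-methoxyphenyl member's; the cyclopentyl member's reaction energy is the lower of the two, by 1.5 kcal/mol.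

The 3-methoxyphenyl member's reaction energy less the cyclopentyl member's equals the energy of an exchange on paper, in which the 3-methoxyphenyl member's reaction runs forwards and the cyclopentyl member's backwards.

As the level changes, the cyclopentyl member's reaction energy shifts by +1.9 kcal/mol, the 3-methoxyphenyl member's by +1.4 kcal/mol; that takes the difference from +2.0 kcal/mol to +1.5 kcal/mol: a change of 0.5 kcal/mol.

For this class the count runs over 249 pairs, which draw on 225 reactions: the median sizes are 1.0 kcal/mol for the shift of a reaction energy and 0.4 kcal/mol for the change of a difference; in eight pairs out of ten the change stays at 0.8 kcal/mol or less; ranking is possible at B3LYP-D3(BJ)/def2-SVP for 157 pairs: at B3LYP-D3(BJ)/def2-TZVP the ranking comes out the same in 146, opposite in none, too close to call in 11; this pair was itself counted.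

Looking ahead to the next pair of this class, no correction is applied: the difference at B3LYP-D3(BJ)/def2-SVP is taken over at B3LYP-D3(BJ)/def2-TZVP, and eight times out of ten that misses by 0.8 kcal/mol or less; the ranking is kept in 146 of 157 ranked pairs; single reaction energies are shifted at least twice as much, 1.0 kcal/mol against 0.4 kcal/mol in the median; agreement between the two settings is counted; the accuracy of either level is a separate matter.

This pair: a change of 0.5 kcal/mol in the difference, within the 0.8 kcal/mol that covers eight pairs in ten; and the cyclopentyl member keeps the lower reaction energy from B3LYP-D3(BJ)/def2-SVP to B3LYP-D3(BJ)/def2-TZVP.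

How often such an estimate holds was counted on some computed cases of the class; for further cases it may hold less often.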